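The azomethine ylide `C/[N+:3]([CH2-:1])=[CH:8]/C` is a chain of three atoms with N3 in the middle. C1 at one end is a bare methylene carbon, C8 at the other end carries a methyl group, and N3 carries a methyl group of its own. As drawn, the formal charges sit on N3, positive, and on C1, negative. The alkyne `CS[C:9]#[CH:2]` has two reacting carbons as well: C2 is the terminal carbon, with its hydrogen, and C9 carries the methylthio group through sulfur.

Which bonds can these two molecules make? Each end of the ylide must bond to one alkyne carbon, and that can be done in two ways. On the substituted carbon at substituted carbon path, `C/[N+:3]([CH2-:1])=[CH:8]/C.CS[C:9]#[CH:2]>>CS[C:9]1=[CH:2][CH2:1][N:3](C)[C@H:8]1C`, C8-C9 forms and C1-C2 forms, which gives `CS[C:9]1=[CH:2][CH2:1][N:3](C)[C@H:8]1C`: the methyl group on C8 and the methylthio group on C9 end up on neighbouring ring atoms. On the substituted carbon at unsubstituted carbon path, `C/[N+:3]([CH2-:1])=[CH:8]/C.CS[C:9]#[CH:2]>>CS[C:9]1=[CH:2][C@H:8](C)[N:3](C)[CH2:1]1`, C8-C2 forms and C1-C9 forms, which gives `CS[C:9]1=[CH:2][C@H:8](C)[N:3](C)[CH2:1]1`: C2 now stands between the carbons bearing those two groups. Both products hold a five-membered ring with one carbon-carbon double bond.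

Which fork would the structures alone point to? The forecaster reasoned that the ylide's highest occupied orbital would engage the alkyne's lowest empty orbital. It reasoned that the occupied orbital would weigh most at C1 and that the empty orbital would weigh most at C9. The forecaster argued that this match would pair C1 with C9 and C8 with C2. The forecaster expected that forming C8-C9 would bring the methyl group and the methylthio group into close contact. The forecaster expected that the substituted carbon at unsubstituted carbon path would have the lower barrier.

Here the level is ωB97M-V/def2-TZVP//B3LYP-D3(BJ)/def2-SVP in the gas phase, energies are told in electronic energy and a barrier is measured from the separated molecules, save where something else is named. The blind forecast that the substituted carbon at unsubstituted carbon path would have the lower barrier does not hold: the barrier in electronic energy above the separated molecules at ωB97M-V/def2-TZVP//B3LYP-D3(BJ)/def2-SVP in the gas phase on the substituted carbon at unsubstituted carbon path, -2.1 kcal/mol, and that on the substituted carbon at substituted carbon path, -2.8 kcal/mol, are about the same.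

How far apart do the two barriers stand? The barrier in electronic energy above the separated molecules at ωB97M-V/def2-TZVP//B3LYP-D3(BJ)/def2-SVP in the gas phase of the substituted carbon at substituted carbon path and that of the substituted carbon at unsubstituted carbon path lie 0.7 kcal/mol apart, which counts as about the same. The substituted carbon at substituted carbon path and the substituted carbon at unsubstituted carbon path lie too close to name a winner.

What do the two transition states look like? In each the reacting atoms form a ring of five atoms, and the transition state is early in both paths. With the two groups bound for neighbouring ring atoms, C1-C2 at the transition state of the substituted carbon at substituted carbon path, 2.45 Å, is shorter than C8-C9, 2.61 Å. With C2 bound to lie between them, C1-C9 at the transition state of the substituted carbon at unsubstituted carbon path, 2.61 Å, is longer than C8-C2, 2.45 Å.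

How is charge shared over the alkyne carbons at these saddle points? The charges are IAO charges and the bond orders are of Wiberg's kind, in the IAO basis, at B3LYP-D3(BJ)/def2-SVP. The calculation has C9 with a charge of -0.26 e at the transition state of the substituted carbon at substituted carbon path and C2 with a charge of -0.28 e. For the rival saddle point it has C2 with a charge of -0.29 e at the transition state of the substituted carbon at unsubstituted carbon path and C9 with a charge of -0.24 e. On the ylide ends, the two paths are about the same in the charge on C8 and the charge on C1, all at the transition state.

What of the two products? The reaction energy in electronic energy between the separate, relaxed molecules of the two sides at ωB97M-V/def2-TZVP//B3LYP-D3(BJ)/def2-SVP in the gas phase on the substituted carbon at unsubstituted carbon path, -87.7 kcal/mol, and that on the substituted carbon at substituted carbon path, -87.9 kcal/mol, are about the same.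

One last look at the barriers: the barrier in electronic energy above the separated molecules at B3LYP-D3(BJ)/def2-SVP in the gas phase on the substituted carbon at unsubstituted carbon path, -5.1 kcal/mol, and that on the substituted carbon at substituted carbon path, -5.8 kcal/mol, are about the same.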